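A methoxy group and a hydrazinyl group sit on neighbouring carbons in the step `C[O:5][C@H:9](C)[C@@H:8](C)[NH:3]N>>C[O:5][C@@H:8](C)[C@H:9](C)[NH:3]N`. In this step a carbon-nitrogen bond forms, a carbon-oxygen bond forms, a carbon-nitrogen bond breaks and a carbon-oxygen bond breaks; the steps of its class, steps that start from one molecule, taken from two public data sets and computed anew, all share this pattern of bonds between the same elements. Of a structure only the changing bonds, and which of them have an atom in common, decide on membership; 10 non-hydrogen atoms is the largest member's size.

What is the reactant? It is a four-carbon chain with the methoxy group on C9 and the hydrazinyl group on C8, its two inner carbons.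

What else do the reacting carbons bear? Each of C8 and C9 carries one hydrogen and one methyl group, and both are stereocentres as drawn.

What do O5 and N3 bear? O5 carries a methyl group. N3 carries one hydrogen and a terminal amino group, whose nitrogen stands outside the reacting atoms.

Which bonds are lost? C9-O5 breaks and C8-N3 breaks.

What is new in the product? C9-N3 forms and C8-O5 forms, so C8 now bears the methoxy group and C9 the hydrazinyl group.

What shape do the reacting atoms take at the saddle point? There they form a ring of four atoms.

Geometries from B3LYP-D3(BJ)/def2-SVP; on them electronic energies in the gas phase, barriers from the minimum at the reactant end of the path.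

From M06-2X/def2-TZVP to ωB97M-V/def2-TZVP this step's barrier goes from 81.3 kcal/mol to 80.1 kcal/mol: by -1.2 kcal/mol. The class's own record, 107 steps computed alike: a median move of -2.1 kcal/mol, eight of ten from -3.6 kcal/mol to -0.8 kcal/mol: this step lies inside that span. The barrier at ωB97M-V/def2-TZVP of a next step computed alike is estimated by its barrier at M06-2X/def2-TZVP with the class's median added, give or take 1.5 kcal/mol: eight of ten or more of the counted steps lay inside. This step itself: 81.3 kcal/mol at M06-2X/def2-TZVP against 80.1 kcal/mol at ωB97M-V/def2-TZVP, 1.2 kcal/mol apart; with the median added 79.2 kcal/mol, 0.9 kcal/mol apart: within the allowance. This step is itself among the 107 steps counted.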